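The reactant end of the path holds two separate molecules. One is `CC(C)[C:4]#[N+:9][O-:5]`, in which C4 carries an isopropyl group and is joined, as drawn, by a triple bond to N9; N9 bears a positive formal charge and is bonded in turn to O5, which bears a negative one. The other is `C[C:6]#[C:8]C`, a chain of four carbon atoms in which C6 and C8 share a triple bond and each carries one methyl group. The whole reaction, with labels on the reacting atoms, is drawn as `CC(C)[C:4]#[N+:9][O-:5].C[C:6]#[C:8]C>>CC(C)[c:4]1[n:9][o:5][c:8](C)[c:6]1C`. As drawn, from left to right, this step is a 1,3-dipolar cycloaddition of a nitrile oxide to an alkyne.

Reading the two sides of the drawing against each other, two bonds form: C4-C6 and O5-C8. The chain C4, N9, O5 has two ends, and C6 and C8 bridge them, so a ring closes. The product as drawn, `CC(C)[c:4]1[n:9][o:5][c:8](C)[c:6]1C`, is a five-membered ring. Going round it one meets C4, C6, C8, O5 and N9, and N9 is bonded back to C4. C4 keeps its isopropyl group, and C6 and C8 keep their methyl groups. No atom leaves: every atom of the two reactants reappears in the product as drawn. C4-N9, N9-O5 and C6-C8 are already present in the reactants and stand in the ring of the product.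

The drawing leaves open how the energy runs from one side to the other and how the atoms stand at its highest point. Throughout, energies are given in electronic energy at B3LYP-D3(BJ)/def2-SVP in the gas phase and a barrier is counted from the complex of the two partners, unless something else is named. Further, by bond order is meant the Wiberg bond order in the IAO basis.

Where on the path does the transition state lie? In the calculation, 24% of the stretch of the path in which the bonds change lies before the transition state. The two forming bonds have made 19% of their change in bond order at the transition state, on average: by that measure (under 40% early, over 60% late) it is early; where it lies on the way, in per cent of the stretch, is another measure.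

How do C4-C6 and O5-C8 stand at this place on the path? 24% of the way along the stretch of the path in which the bonds change, the electronic energy at B3LYP-D3(BJ)/def2-SVP in the gas phase lies 19.3 kcal/mol above the complex of the two partners; C4-C6 measures 2.25 Å (bond order 0.26), O5-C8 measures 2.34 Å (0.19).

How high is this saddle point? The climb comes out as a barrier of 19.3 kcal/mol at B3LYP-D3(BJ)/def2-SVP in the gas phase, in electronic energy, above the complex of the two partners. Beside it stands a barrier of 22.1 kcal/mol at ωB97M-V/def2-TZVP//B3LYP-D3(BJ)/def2-SVP in the gas phase, in electronic energy, above the complex of the two partners. The path runs in one stage.

What has become of C4-C6 and O5-C8 on the far side of the transition state? 75% of the way along the stretch of the path in which the bonds change, the electronic energy at B3LYP-D3(BJ)/def2-SVP in the gas phase lies 26.3 kcal/mol below the complex of the two partners; C4-C6 measures 1.62 Å (bond order 0.99), O5-C8 measures 1.80 Å (0.77). From the point at 75% of that stretch the energy has 46.4 kcal/mol yet to fall to the minimum at the product end of the path. The step carries a -72.7 kcal/mol reaction energy at B3LYP-D3(BJ)/def2-SVP in the gas phase, in electronic energy, between the minima at the two ends of the path.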